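The reactant is `C[C:7](=[C:4]=O)[CH:9](C)N`. C7 carries a methyl group and is doubly bonded to C4, which in turn is doubly bonded to oxygen. C7 is also singly bonded to C9, and C9 carries a methyl group, an amino group and the hydrogen H9.

The product is `C[CH:7]1[C:4](=O)[C:9]1(C)N`. In it C7, C4 and C9 make up a ring of three carbon atoms with the carbonyl oxygen on C4. To get there, C9-C4 forms, C9-H9 breaks and C7-H9 forms. As drawn, C7-C4 drops to a single bond. The amino group and one methyl group stay on C9, and C7 keeps its own methyl group beside the hydrogen that has arrived. At the transition state the reacting atoms C7, C4, C9 and H9 form a ring of four atoms.

What would one expect from the structures alone? The forecaster reasoned that the small ring with its carbonyl group should lie well above the open ketene in energy, so the transition state should be late. It mistakenly thought that C7 would be the natural place to receive a hydrogen delivered with its electrons; in a ketene that carbon is nucleophilic, and the electrophilic one is the carbonyl carbon, C4. The forecaster argued that the nitrogen lone pair could support C9 as H9 leaves, so that the cleavage of C9-H9 should run ahead of the closure of C9-C4. The forecaster pictured hydrogen migration and then ring closure through one transition state, and it expected a profile in two stages. The barrier was expected to be high, since the forecaster judged the hydrogen shift to be geometrically awkward and thought that only the amino group would offer relief.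

Two conventions come before the path is followed. For the energies, the level is B3LYP-D3(BJ)/def2-SVP in the gas phase and the energies are given in electronic energy, unless something else is named; a barrier is counted from the minimum at the reactant end of the path. For the bonds, bond orders are Wiberg bond orders in the IAO basis.

Where do the carbon atoms C9 and C4 stand a quarter of the way along, and where is H9? In the computed path, 25% into the stretch of the path in which the bonds change, the electronic energy at B3LYP-D3(BJ)/def2-SVP in the gas phase stands at 49.1 kcal/mol above the minimum at the reactant end of the path; C7-H9 is 2.15 Å long (bond order 0.01), C9-C4 is 1.92 Å long (0.34), C9-H9 is 1.10 Å long (0.91).

The next thing to look at is the hydrogen, and the place to look is close to the top of the profile. There, 74% into that stretch the energy stands at 65.6 kcal/mol; C7-H9 is 1.58 Å long (bond order 0.22), C9-C4 is 1.55 Å long (0.82), C9-H9 is 1.17 Å long (0.69).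

Where on this stretch is the saddle point itself? By the calculation, the transition state lies at 78% of the stretch of the path in which the bonds change. The blind forecast that the transition state would be late does not hold: judged by how far the bond changes have come, the transition state is central.

Do the bonds change one after the other? For the ring closure, C9-C4 is half changed at 36% of the stretch of the path in which the bonds change. For the bond that holds the hydrogen on C9, C9-H9 is half changed at 83% of that stretch. On the sequence, the blind forecast that C9-H9 would change before C9-C4 along the path does not hold: along the path C9-H9 lags behind C9-C4.

And the bond that receives the hydrogen? The calculation finds that along the path C7-H9 lags behind C9-C4.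

How many stages does the profile have? The blind forecast that the path would run in two stages does not hold: the path has a single stage.

How high is the top? The path passes over a barrier of 65.9 kcal/mol in electronic energy above the minimum at the reactant end of the path at B3LYP-D3(BJ)/def2-SVP in the gas phase. On the same geometries the second level yields a barrier of 66.3 kcal/mol in electronic energy above the minimum at the reactant end of the path at ωB97M-V/def2-TZVP//B3LYP-D3(BJ)/def2-SVP in the gas phase. As for the height, the blind forecast of 48.0 kcal/mol for the barrier in electronic energy above the minimum at the reactant end of the path at B3LYP-D3(BJ)/def2-SVP in the gas phase was 17.9 kcal/mol too low.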